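`CC(C)(C)[C@@H:7]1[CH2:6][C:8](=O)[O:3]1>>CC(C)(C)[CH:7]=[CH2:6].O=[C:8]=[O:3]`

`O=[C:8]1[CH2:6][C@H:7](c2ccc(Br)cc2)[O:3]1>>O=[C:8]=[O:3].Brc1ccc([CH:7]=[CH2:6])cc1`

Taken from left to right as drawn, the one reaction is a loss of carbon dioxide from a beta-lactone ([2+2] cycloreversion to an alkene) and so is the other.

The tert-butyl member and the 4-bromophenyl member share one ring: on the left-hand side of each stands a beta-lactone, a four-membered ring of three carbons and one oxygen. Around this ring the atoms run C7, C6, C8, O3 and back to C7. C6 is a methylene carbon, and C8 is the carbonyl carbon, with a carbonyl oxygen outside the ring. The right-hand side of each holds two separate molecules: an alkene containing C6 and C7, and carbon dioxide made up of C8, O3 and the carbonyl oxygen. Two ring bonds are gone on the right-hand side: C6-C8 breaks and C7-O3 breaks. C6-C7 rises to a double bond, and O3-C8 rises to a double bond. The one group that is changed stands on C7, an atom whose bonds change, on both sides of each reaction: a tert-butyl group in the tert-butyl member, a 4-bromophenyl group in the 4-bromophenyl member. On the left-hand side C7 is a ring carbon bonded to O3; on the right-hand side it is an alkene carbon. The bromine stands further off, at the benzene ring position opposite the attachment to C7.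

The four numbers rest on the structures optimised in the gas phase; either member's reaction energy is a difference between the separate, relaxed molecules of the two sides: right-hand side less left-hand side; what is compared throughout is the electronic reaction energy at B3LYP-D3(BJ)/def2-SVP; reaction energies are ranked with their signs, the more negative being the lower, and not ranked at 1.0 kcal/mol or less apart. The tert-butyl member's reaction energy in the gas phase amounts to -6.1 kcal/mol, the 4-bromophenyl member's to -11.7 kcal/mol: the 4-bromophenyl member is lower in reaction energy by 5.6 kcal/mol. In a conductor-like polarizable continuum model of acetonitrile, -2.8 kcal/mol is computed as the reaction energy of the tert-butyl member, -8.9 kcal/mol as that of the 4-bromophenyl member, so that the 4-bromophenyl member lies 6.1 kcal/mol lower. On paper, the 4-bromophenyl member's reaction forwards and the tert-butyl member's backwards add up to an exchange, whose energy is the 4-bromophenyl member's reaction energy less the tert-butyl member's. As the medium changes, the tert-butyl member's reaction energy shifts by +3.3 kcal/mol, the 4-bromophenyl member's by +2.8 kcal/mol; the difference reads -5.6 kcal/mol in the gas phase and -6.1 kcal/mol in the conductor-like model of acetonitrile and so changes by 0.5 kcal/mol. From 106 reactions of this class 196 pairs were formed and counted: the median shift of a reaction energy is 2.7 kcal/mol in size, the median change of a difference 0.6 kcal/mol; eight in ten differences change by 1.0 kcal/mol or less; ranking is possible in the gas phase for 140 pairs: in the conductor-like model of acetonitrile the ranking comes out the same in 120, opposite in none, too close to call in 20; this pair is part of that count. If a further pair from the class is to be judged, carry the difference in the gas phase over unchanged; eight times out of ten the difference in the conductor-like model of acetonitrile lies within 1.0 kcal/mol of that; the ranking is kept in 120 of 140 ranked pairs; one reaction energy alone shifts by 2.7 kcal/mol in the median, at least double the 0.6 kcal/mol of a difference; the accuracy of the continuum model is not what these counts test. In this pair the difference changes by 0.5 kcal/mol, within the rule's 1.0 kcal/mol; in the gas phase as in the conductor-like model of acetonitrile, the lower reaction energy belongs to the 4-bromophenyl member.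

How often such an estimate holds was counted on some computed cases of the class; for further cases it may hold less often.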